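`CCC[C:9](=[CH2:7])[CH2:5][O:2][S@:1](C)=O`

The bonds of this step change in a ring of five atoms at the saddle point, made up of S1, O2, C5, C9 and C7, and the reaction as drawn is `CCC[C:9](=[CH2:7])[CH2:5][O:2][S@:1](C)=O>>CCC[C:9]([CH2:7][S:1](C)(=O)=[O:2])=[CH2:5]`. The step drawn here, read from left to right, is a [2,3] rearrangement of an allyl sulfinate to an allyl sulfone. In the reactant, `[CH2:7]=[C:9](CCC)[CH2:5][O:2][S@:1](C)=O`, S1 is drawn as a stereocentre and carries a methyl group, a doubly bonded oxygen and the singly bonded O2. O2 links S1 to the methylene carbon C5, and C5 is attached to C9. C9 carries a propyl chain and is doubly bonded to the methylene end C7. The C5-O2 bond breaks, and the new C7-S1 bond forms. In the same step, O2-S1 rises to a double bond, C7-C9 drops to a single bond, and C9-C5 rises to a double bond. What is new in the product, `[CH2:5]=[C:9](CCC)[CH2:7][S:1](C)(=O)=[O:2]`, is the carbon-sulfur bond: S1 bears two doubly bonded oxygens, the methyl group and C7, and C5 is the methylene end of the alkene at C9. In this class one molecule passes through the saddle point; level, geometries and harmonic frequencies: B3LYP-D3(BJ)/def2-SVP, gas phase; both barriers count from the reactant at its lowest located minimum. No vibration is ever at rest; what all of them keep at absolute zero is the zero-point energy, and its change enters the barrier. On this step a correction of -1.5 kcal/mol links the electronic barrier, 37.9 kcal/mol, to the barrier with zero-point energy, 36.4 kcal/mol. In the 98 steps counted for this class the median correction is -1.2 kcal/mol, four in five from -1.5 kcal/mol to -0.9 kcal/mol; this step's correction lies at the lower end of that range. An estimate for a further step of the class: its electronic barrier with 1.2 kcal/mol taken off, give or take 0.3 kcal/mol; at least four counted steps in five bear that out. Checked on this step itself: 36.7 kcal/mol from the rule, 36.4 kcal/mol from the calculation, a distance of 0.3 kcal/mol, inside the margin.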